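The groups next to the reacting atoms can be read straight off the drawing, `COC(=O)C[N+:6](=[CH2:5])[O-:7].C[Se][CH:9]=[CH2:8]>>COC(=O)C[N:6]1[CH2:5][CH2:8][C@H:9]([Se]C)[O:7]1`. N6 carries the formal plus charge and holds three things: a double bond to C5, O7 with the formal minus charge, and a methylene that bears the methyl ester. C5 is a bare methylene end with no substituent. On the other partner, C9 carries the methylseleno group and C8 is a bare methylene end. As drawn, from left to right, this step is a 1,3-dipolar cycloaddition of a nitrone to an alkene. C5-C8 and O7-C9 form, C5-N6 and C8-C9 each drop to a single bond, and a five-membered ring closes through N6.

The forecaster reasoned that the unsubstituted carbon end would make this a small and very reactive dipole. It thought that the ester group would lower the dipole's orbital energies and help the reaction with the alkene. It reasoned that the selenium would raise the occupied orbital of the alkene. The forecaster reasoned that two pi bonds would be traded for two sigma bonds and that this exchange would make the step strongly downhill. It expected the weak nitrogen-oxygen bond kept in the ring to temper that gain.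

To put figures on the climb, note that energies are given in electronic energy at ωB97M-V/def2-TZVP//B3LYP-D3(BJ)/def2-SVP in the gas phase and a barrier is counted from the separated molecules, unless something else is named. The calculation gives a 9.5 kcal/mol barrier in electronic energy above the separated molecules at ωB97M-V/def2-TZVP//B3LYP-D3(BJ)/def2-SVP in the gas phase. The blind forecast of 14.0 kcal/mol for the barrier in electronic energy above the separated molecules at ωB97M-V/def2-TZVP//B3LYP-D3(BJ)/def2-SVP in the gas phase came out 4.5 kcal/mol too high.

That bare figure is only the first kind of energy. Zero-point energy comes next, with an 11.1 kcal/mol barrier in electronic energy with zero-point energy above the separated molecules at ωB97M-V/def2-TZVP//B3LYP-D3(BJ)/def2-SVP in the gas phase. The enthalpy brings a 10.4 kcal/mol barrier in enthalpy above the separated molecules at ωB97M-V/def2-TZVP//B3LYP-D3(BJ)/def2-SVP in the gas phase. Free energy then brings a 24.7 kcal/mol barrier in free energy (harmonic, 1 atm) above the separated molecules at ωB97M-V/def2-TZVP//B3LYP-D3(BJ)/def2-SVP in the gas phase. A different treatment of the soft vibrations yields a 25.2 kcal/mol barrier in free energy (low modes after Grimme, 1 atm) above the separated molecules at ωB97M-V/def2-TZVP//B3LYP-D3(BJ)/def2-SVP in the gas phase. The standard state is the fixed concentration of each dissolved species at which a free energy is quoted. On that footing come a 22.8 kcal/mol barrier in free energy (harmonic, 1 M) above the separated molecules at ωB97M-V/def2-TZVP//B3LYP-D3(BJ)/def2-SVP in the gas phase and a 23.3 kcal/mol barrier in free energy (low modes after Grimme, 1 M) above the separated molecules at ωB97M-V/def2-TZVP//B3LYP-D3(BJ)/def2-SVP in the gas phase.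

All of the figures so far start from the two molecules far apart. The other starting point is the complex of the two partners, the minimum at the reactant end of the path. From that minimum the calculation finds a 15.6 kcal/mol barrier in electronic energy above the complex of the two partners at ωB97M-V/def2-TZVP//B3LYP-D3(BJ)/def2-SVP in the gas phase. The same zero carries an 18.7 kcal/mol barrier in free energy (harmonic, 1 atm) above the complex of the two partners at ωB97M-V/def2-TZVP//B3LYP-D3(BJ)/def2-SVP in the gas phase. The gap between the two zeros can also be stated directly. Counted from the complex of the two partners the barrier in electronic energy at B3LYP-D3(BJ)/def2-SVP in the gas phase is 9.4 kcal/mol higher than counted from the separated molecules. One caution: in a basis of this size each partner borrows the other's basis functions once the two are close, which lowers the complex and the transition state by a few kcal/mol against the separated molecules (basis-set superposition).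

Now to where the step leads. The path ends with a reaction energy of -31.8 kcal/mol in electronic energy between the minima at the two ends of the path at ωB97M-V/def2-TZVP//B3LYP-D3(BJ)/def2-SVP in the gas phase. The step also shows a reaction energy of -27.2 kcal/mol in electronic energy between the minima at the two ends of the path at B3LYP-D3(BJ)/def2-SVP in the gas phase. The free molecules give a reaction energy of -38.0 kcal/mol in electronic energy between the separate, relaxed molecules of the two sides at ωB97M-V/def2-TZVP//B3LYP-D3(BJ)/def2-SVP in the gas phase. The blind forecast of -29.0 kcal/mol for the reaction energy in electronic energy between the separate, relaxed molecules of the two sides at ωB97M-V/def2-TZVP//B3LYP-D3(BJ)/def2-SVP in the gas phase came out 9.0 kcal/mol too high.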